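`COC(=O)CC[N+:2]([B-:1](F)(F)[CH2:7][CH:4]=[CH2:8])=[CH2:6]`

Two fluorines sit on B1, which carries a formal negative charge. B1 also bears an allyl group through its methylene carbon C7, and C7 leads on to C4 and then to C8, with a double bond between C4 and C8. The other neighbour of B1 is N2, which carries a formal positive charge. N2 is joined by a double bond to the methylene carbon C6, and it also bears a two-carbon chain ending in a methyl ester.

The step as drawn is `COC(=O)CC[N+:2]([B-:1](F)(F)[CH2:7][CH:4]=[CH2:8])=[CH2:6]>>COC(=O)CC[N:2]([B:1](F)F)[CH2:6][CH2:8][CH:4]=[CH2:7]`.

As drawn, from left to right, this step is a transfer of the allyl group from boron to the imine carbon within the adduct of an allylborane with an imine, over a ring of six, giving an aminoborane.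

The drawing settles what changes. C8-C6 forms and C7-B1 breaks. C8-C4 drops to a single bond, C4-C7 rises to a double bond, and N2-C6 drops to a single bond. The formal charges are gone from the product, where N2 bears B1, C6 and the ester chain. At the transition state the reacting atoms form a ring of six atoms, in a boat shape.

How high is that saddle point, and how does its number move from one kind of energy to the next? Unless something else is named, an energy here is an electronic energy at ωB97M-V/def2-TZVP on geometries from B3LYP-D3(BJ)/def2-SVP in the gas phase and a barrier is counted from the reactant at its lowest located minimum. The step has a barrier that comes to 15.9 kcal/mol above the reactant at its lowest located minimum, in electronic energy at ωB97M-V/def2-TZVP//B3LYP-D3(BJ)/def2-SVP in the gas phase.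

What does the zero-point energy do to that figure? With it, the calculation finds a barrier that comes to 15.9 kcal/mol above the reactant at its lowest located minimum, in electronic energy with zero-point energy at ωB97M-V/def2-TZVP//B3LYP-D3(BJ)/def2-SVP in the gas phase.

What of the enthalpy? The enthalpy of activation is the difference in enthalpy between the transition state and the reactant: the electronic energy plus zero-point and thermal energy, plus the pressure-volume term. For this step the computed value is a barrier that comes to 15.2 kcal/mol above the reactant at its lowest located minimum, in enthalpy at ωB97M-V/def2-TZVP//B3LYP-D3(BJ)/def2-SVP in the gas phase.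

And the free energy? Here the step has a barrier that comes to 17.4 kcal/mol above the reactant at its lowest located minimum, in free energy (harmonic, 1 atm) at ωB97M-V/def2-TZVP//B3LYP-D3(BJ)/def2-SVP in the gas phase. At B3LYP-D3(BJ)/def2-SVP in the gas phase, free energy (harmonic, 1 atm) in place of electronic energy raises the barrier, counted from the reactant at its lowest located minimum, by 1.5 kcal/mol.

How do the low modes enter? Their treatment gives a barrier that comes to 16.8 kcal/mol above the reactant at its lowest located minimum, in free energy (low modes after Grimme, 1 atm) at ωB97M-V/def2-TZVP//B3LYP-D3(BJ)/def2-SVP in the gas phase. At B3LYP-D3(BJ)/def2-SVP in the gas phase, free energy (low modes after Grimme, 1 atm) in place of electronic energy moves the barrier, counted from the reactant at its lowest located minimum, by 0.9 kcal/mol: the two values count as about the same.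

What does the standard state do? With harmonic modes, the step has a barrier that comes to 17.4 kcal/mol above the reactant at its lowest located minimum, in free energy (harmonic, 1 M) at ωB97M-V/def2-TZVP//B3LYP-D3(BJ)/def2-SVP in the gas phase. With the low-mode treatment, it has a barrier that comes to 16.8 kcal/mol above the reactant at its lowest located minimum, in free energy (low modes after Grimme, 1 M) at ωB97M-V/def2-TZVP//B3LYP-D3(BJ)/def2-SVP in the gas phase.

Where does the step lead? The path has a reaction energy that comes to -23.3 kcal/mol between the minima at the two ends of the path, in electronic energy at B3LYP-D3(BJ)/def2-SVP in the gas phase. It also has a reaction energy that comes to -23.7 kcal/mol between the minima at the two ends of the path, in electronic energy at ωB97M-V/def2-TZVP//B3LYP-D3(BJ)/def2-SVP in the gas phase.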